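Question: for the addition of `N#CC#[N+][O-]` to `CC1=CCCCC1=O`, follow the bond changes along the computed path and say where the transition state lies, in which order the two new bonds change, and how high the barrier is.

Answer. Begin at the reactant end, with every bond still as drawn. The first partner, with labels `N#C[C:4]#[N+:2][O-:7]`, is a chain: a cyano group sits on C4, C4 is triply bonded to N2, N2 carries a formal positive charge, and the terminal O7 carries a formal negative charge. The second partner, with labels `C[C:1]1=[CH:9]CCCC1=O`, is a six-membered ring holding a ketone. Its ring double bond is C9-C1; C1 bears the methyl group and stands next to the carbonyl carbon, while C9 bears a hydrogen atom.

The product is `C[C@@:1]12C(=O)CCC[C@@H:9]1[C:4](C#N)=[N:2][O:7]2`. Two bonds form: C4-C9 is a new bond between carbon atoms, and O7-C1 is a new bond from oxygen to the carbon that bears the methyl group. In the drawn structures C4-N2 drops to a double bond and C9-C1 drops to a single bond. The reacting atoms C4, N2, O7, C1 and C9 form a ring of five atoms at the transition state. In the product the newly closed ring and the ring that holds the ketone are joined along one common bond.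

What stays open? How long are the two new contacts near the start of the stretch in which the bonds change, and what is the energy there? Where on that stretch does the transition state lie? Do the two new bonds change together or one after the other? How high is the barrier?

Two conventions are needed for the numbers: the level is B3LYP-D3(BJ)/def2-SVP in the gas phase and the energies are given in electronic energy, unless something else is named; a barrier is counted from the complex of the two partners; the bond orders are of Wiberg's kind, in the IAO basis.

Look at the two gaps between the partners, from C4 to C9 and from O7 to C1. The calculation finds that at 3% of the stretch of the path in which the bonds change the electronic energy at B3LYP-D3(BJ)/def2-SVP in the gas phase is 9.1 kcal/mol above the complex of the two partners, with C4-C9 at 2.49 Å (bond order 0.08), O7-C1 at 2.66 Å (0.04).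

The next thing to locate is the top of the energy profile. On this path the transition state lies at 24% of the stretch of the path in which the bonds change. The climb to it comes out as a barrier of 13.3 kcal/mol in electronic energy above the complex of the two partners at B3LYP-D3(BJ)/def2-SVP in the gas phase. A single-point energy on the same geometries yields a barrier of 15.5 kcal/mol in electronic energy above the complex of the two partners at ωB97M-V/def2-TZVP//B3LYP-D3(BJ)/def2-SVP in the gas phase.

Beyond the top, look again at the same two contacts, now toward the product end. In the computed path, at 76% of the stretch of the path in which the bonds change the electronic energy at B3LYP-D3(BJ)/def2-SVP in the gas phase is 13.4 kcal/mol below the complex of the two partners, with C4-C9 at 1.57 Å (bond order 0.91), O7-C1 at 1.97 Å (0.57).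

There remains the question of sequence, and here along the path C4-C9 changes before O7-C1.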